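On seeing `CCO[C@@:9](C)([CH2:8][CH:4]=[CH2:6])[CH:5]=[CH2:7]` beside `CCO/[C:9](C)=[CH:5]/[CH2:7][CH2:6][CH:4]=[CH2:8]`, the forecaster thought of a thermal shift across six carbons of a diene, run here through the boat arrangement. What the drawings themselves show is plain enough. C8-C9 breaks. C6-C7 forms between the two terminal alkene carbons. C9 carries a methyl group and an ethoxy group as well as the vinyl group and the allyl arm, and in the product it has become one end of a double bond that bears the oxygen.

Which of the two bonds would be the more stretched at the saddle point? The forecaster reasoned that the methyl group and the ethoxy group should both support a partial positive or radical character at the carbon that is being let go. It reasoned that the lone pair of the oxygen should push the rearrangement toward a dissociative saddle point. The old bond was expected to be the longer of the two, and the new bond was expected to be the tighter contact.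

Where on the path would the saddle point sit? The forecaster argued that a product with an oxygen-bearing, more substituted double bond should be the more stable side, and that this should pull the saddle point toward the reactant. It judged that the unevenness between the two bonds should offset that pull, so the guess was central.

How high would the climb be? The forecaster expected the boat to cost something over the chair alternative. It thought that the substituents on the quaternary carbon should ease the barrier, and that the boat penalty should take back much of that ease.

Now the geometry. The six reacting atoms close a ring of six atoms in the boat shape. In the reactant the bond to be given up is an ordinary single bond, with C8-C9 measuring 1.56 Å at the reactant end of the path. The optimised saddle point has C8-C9 measuring 2.29 Å at the transition state. The forecast of 2.28 Å for C8-C9 is 0.01 Å shorter than the calculated value and counts as a hit.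

The other contact is the one between the alkene ends. Here the saddle point shows C6-C7 measuring 2.37 Å, on the way to C6-C7 measuring 1.55 Å at the product end of the path. On this distance, the blind forecast of 2.05 Å for C6-C7 at the transition state is 0.32 Å shorter than the calculated value. The guess that the old bond would be the longer of the two does not hold.

How far have the bonds come? For what comes next, by bond order is meant the Wiberg bond order in the IAO basis, by charge the IAO charge, at B3LYP-D3(BJ)/def2-SVP. Across the two gaps the calculation finds a C8-C9 bond order of 0.34 at the transition state and a C6-C7 bond order of 0.31. The four flanking bonds of the ring stand between single and double, with a C4-C8 bond order of 1.46, a C9-C5 bond order of 1.33 and a C6-C4 bond order of 1.52; the fourth shows a C5-C7 bond order of 1.55. Counted as progress, C8-C9 has made 64% of its change in bond order, and C6-C7 has made 31% of its change in bond order. Over the pair, the two forming and breaking bonds have made 48% of their change in bond order on average. As to the place of the saddle point, the blind forecast that the transition state would be central holds: the saddle point is central.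

What does the quaternary carbon carry in charge? The analysis assigns a charge of 0.23 e on C9 at the reactant end of the path and a charge of 0.23 e on C9 at the transition state.

The energies remain. By way of convention, energies are given in free energy (low modes after Grimme, 1 atm) at ωB97M-V/def2-TZVP//B3LYP-D3(BJ)/def2-SVP in the gas phase, unless something else is named, and a barrier is counted from the reactant at its lowest located minimum. The rearrangement comes with a -4.7 kcal/mol reaction energy in free energy (low modes after Grimme, 1 atm) between the separate, relaxed molecules of the two sides at ωB97M-V/def2-TZVP//B3LYP-D3(BJ)/def2-SVP in the gas phase. A continuum medium was tried as well: going from the gas phase to the SMD (solvation model based on density) continuum model of toluene at B3LYP-D3(BJ)/def2-SVP, in electronic energy, moves the barrier, counted from the reactant at its lowest located minimum, by 0.6 kcal/mol, which counts as about the same. With the functional of the geometry itself one obtains a barrier in free energy (low modes after Grimme, 1 atm) above the reactant at its lowest located minimum at B3LYP-D3(BJ)/def2-SVP in the gas phase that comes to 35.6 kcal/mol. Another functional yields a barrier in free energy (low modes after Grimme, 1 atm) above the reactant at its lowest located minimum at M06-2X/def2-TZVP//B3LYP-D3(BJ)/def2-SVP in the gas phase that comes to 42.0 kcal/mol. The reference treatment arrives at a barrier in free energy (low modes after Grimme, 1 atm) above the reactant at its lowest located minimum at ωB97M-V/def2-TZVP//B3LYP-D3(BJ)/def2-SVP in the gas phase that comes to 44.6 kcal/mol. For the height of the climb, the blind forecast of 34.0 kcal/mol for the barrier in free energy (low modes after Grimme, 1 atm) above the reactant at its lowest located minimum at ωB97M-V/def2-TZVP//B3LYP-D3(BJ)/def2-SVP in the gas phase lies 10.6 kcal/mol under the calculated value.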